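The question: how high is the barrier of this step, and what does the word barrier mean for it? In `C/[N:9]=[N+:8](\C)[N-:7]C1CC1`, N7 carries the formal negative charge and a cyclopropyl group, N8 carries the formal positive charge and a methyl group, and N9 carries a methyl group. In `C[C:3]#[C:5]Br`, C3 bears a methyl group and C5 bears bromine. The step as drawn is `C/[N:9]=[N+:8](\C)[N-:7]C1CC1.C[C:3]#[C:5]Br>>C[N:9]1[N:8](C)[N:7](C2CC2)[C:3](C)=[C:5]1Br`. The step drawn here, read from left to right, is a 1,3-dipolar cycloaddition of an azimine to an alkyne. N7-C3 and N9-C5 are the two new bonds, C3-C5 drops from a triple to a double bond, N8-N9 drops from a double to a single bond, and the product ring holds five atoms: N9, N8, N7, C3 and C5.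

The forecaster reasoned that the azimine would be reactive, with three linked nitrogens and separated charges. It reasoned that such a dipole would reach the transition state with limited distortion. The forecaster expected the bromine to lower the empty orbital of the alkyne and to polarise the triple bond. The forecaster concluded that the methyl and cyclopropyl groups would raise the barrier slightly. The forecaster reasoned that trading a triple bond for a double bond and two new nitrogen-carbon bonds would release a great deal of energy, and that losing the charge-separated azimine would add to it. It expected the nitrogen-nitrogen bonds of the ring to temper this somewhat.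

For the numbers, unless something else is named, an energy here is an electronic energy at ωB97M-V/def2-TZVP on geometries from B3LYP-D3(BJ)/def2-SVP in the gas phase, and a barrier is counted from the separated molecules. The calculation gives a barrier of 10.3 kcal/mol in electronic energy above the separated molecules at ωB97M-V/def2-TZVP//B3LYP-D3(BJ)/def2-SVP in the gas phase. The blind forecast of 17.0 kcal/mol for the barrier in electronic energy above the separated molecules at ωB97M-V/def2-TZVP//B3LYP-D3(BJ)/def2-SVP in the gas phase was 6.7 kcal/mol too high.

The first refinement yields a barrier of 11.7 kcal/mol in electronic energy with zero-point energy above the separated molecules at ωB97M-V/def2-TZVP//B3LYP-D3(BJ)/def2-SVP in the gas phase. Next stands a barrier of 11.1 kcal/mol in enthalpy above the separated molecules at ωB97M-V/def2-TZVP//B3LYP-D3(BJ)/def2-SVP in the gas phase. Going from electronic energy to enthalpy at B3LYP-D3(BJ)/def2-SVP in the gas phase moves the barrier, counted from the separated molecules, by 0.8 kcal/mol, which counts as about the same. The next kind of energy brings a barrier of 24.1 kcal/mol in free energy (harmonic, 1 atm) above the separated molecules at ωB97M-V/def2-TZVP//B3LYP-D3(BJ)/def2-SVP in the gas phase. Going from electronic energy to free energy (harmonic, 1 atm) at B3LYP-D3(BJ)/def2-SVP in the gas phase raises the barrier, counted from the separated molecules, by 13.8 kcal/mol. The treatment of the low modes yields a barrier of 24.4 kcal/mol in free energy (low modes after Grimme, 1 atm) above the separated molecules at ωB97M-V/def2-TZVP//B3LYP-D3(BJ)/def2-SVP in the gas phase.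

The standard state is the fixed pressure or concentration at which each species enters a free energy, and for dissolved species it is a concentration. The concentration standard state gives a barrier of 22.2 kcal/mol in free energy (harmonic, 1 M) above the separated molecules at ωB97M-V/def2-TZVP//B3LYP-D3(BJ)/def2-SVP in the gas phase. The low-mode treatment there returns a barrier of 22.5 kcal/mol in free energy (low modes after Grimme, 1 M) above the separated molecules at ωB97M-V/def2-TZVP//B3LYP-D3(BJ)/def2-SVP in the gas phase.

Where does the step lead? The path shows a reaction energy in electronic energy between the minima at the two ends of the path at B3LYP-D3(BJ)/def2-SVP in the gas phase that comes to -48.1 kcal/mol. It also shows a reaction energy in electronic energy between the minima at the two ends of the path at ωB97M-V/def2-TZVP//B3LYP-D3(BJ)/def2-SVP in the gas phase that comes to -51.3 kcal/mol. The two sides have a reaction energy in electronic energy between the separate, relaxed molecules of the two sides at ωB97M-V/def2-TZVP//B3LYP-D3(BJ)/def2-SVP in the gas phase that comes to -73.0 kcal/mol. The blind forecast of -58.0 kcal/mol for the reaction energy in electronic energy between the separate, relaxed molecules of the two sides at ωB97M-V/def2-TZVP//B3LYP-D3(BJ)/def2-SVP in the gas phase was 15.0 kcal/mol too high.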